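`Cc1ccc2c(c1)C(=O)N([C@H](CC(=O)O)[c:8]1ccc3[c:4]([cH:5]1)OCCO3)C2=O.[CH3:3]`

On seeing the structures, the forecaster's eye went to ring carbon C5, which carries the methyl group on the right of this drawing: `Cc1ccc2c(c1)C(=O)N([C@H](CC(=O)O)[c:8]1ccc3[c:4]([cH:5]1)OCCO3)C2=O.[CH3:3]>>Cc1ccc2c(c1)C(=O)N([C@H](CC(=O)O)[C:8]1C=CC3=[C:4](OCCO3)[C@@H:5]1[CH3:3])C2=O`. As drawn, the step is an attack of a small carbon radical at a carbon of a six-membered aromatic ring. On the left, C5 bears one hydrogen and lies between C4, which carries an oxygen, and C8, which carries the carbon bearing the imide nitrogen and the acid arm. One bond forms, C5-C3.

The forecaster reasoned that the new bond would be paid for by the loss of the intact ring. It judged that the addition should face a real barrier. The forecaster thought that the two ring oxygens would give the methyl radical no strong polar help. It reasoned that the unpaired spin would spread over C8, C4 and the carbon para to C5. The forecaster argued that the alkyl group at C8 and the oxygen at C4 would each give that spread-out radical a small stabilization. It concluded that the electronic effects should be mildly favorable overall. The forecaster expected a small penalty from the groups around C5. It assumed that dispersion attraction in the large substrate might offset part of that penalty. The imide was thought to be too remote to matter much. The forecaster concluded that the barrier should lie close to that of methyl addition to a plain benzene ring. It reasoned that an early radical addition would leave the forming bond long at the saddle point.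

Now to the calculation. The energies and structures were obtained with a neural network potential named OrbMol v2. Here, the zero is the isolated molecules, with gas-phase electronic energy.

The addition has a barrier that comes to 8.2 kcal/mol. The blind forecast of 8.5 kcal/mol for the barrier was 0.3 kcal/mol too high. The overall balance of the step is a reaction energy that comes to -17.7 kcal/mol between the isolated, relaxed molecules of both sides. A single starting conformer stands behind the barrier.

The ring bonds on either side of C5 come next, with a C8-C5 length of 1.38 Å at the reactant end of the path and C4-C5 measuring 1.39 Å at the reactant end. The saddle point has C8-C5 measuring 1.41 Å at the transition state and C4-C5 measuring 1.41 Å at the saddle point. The adduct has C8-C5 at 1.51 Å at the product end and C4-C5 measuring 1.49 Å in the path's last minimum. The new bond appears in that adduct with C5-C3 at 1.54 Å at the path's end. The computed saddle point shows C5-C3 at 2.18 Å at the saddle. The guess of 2.29 Å for C5-C3 was 0.11 Å too long. The potential approximates ωB97M-V with def2-TZVPD. To agree with DFT on like steps, the energy of the separated reactants was raised by four tenths of a kcal/mol.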